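`CO[C:5]1=[C:6](O[Si](C)(C)C)[CH2:1][C:4](=O)[O:8][CH2:2]1>>CO[C:5]([C:6](O[Si](C)(C)C)=[CH2:1])=[CH2:2].O=[C:4]=[O:8]`

`CO[C:5]1=[C:6](C=O)[CH2:1][C:4](=O)[O:8][CH2:2]1>>CO[C:5]([C:6](C=O)=[CH2:1])=[CH2:2].O=[C:4]=[O:8]`

Read from left to right, both reactions drawn here are of one class: each is a retro-hetero-Diels-Alder loss of carbon dioxide from a 3,6-dihydro-2-pyranone to a diene.

One group separates the two starting materials: C6 carries a trimethylsiloxy group in the trimethylsiloxy member and a formyl group in the formyl member. The trimethylsiloxy group is joined to the ring through its oxygen, the formyl group through its carbon. Everything else in the drawings is common to both. Each molecule is a six-membered ring made up of C1, C4, O8, C2, C5 and C6. C1 and C2 are methylene carbons, C4 is the carbonyl carbon of a ring ester, and O8 is the ring oxygen of that ester. C5 carries a methoxy group and is double-bonded to C6. In both reactions two bonds break: C1-C4 and C2-O8. C1-C6 rises to a double bond, and so does C5-C2. C6-C5 drops to a single bond. O8-C4 rises to a double bond. C6 keeps all its neighbours, and the changed group sits on it, directly next to C1, an atom that loses its bond to C4. The products are carbon dioxide, built from C4, O8 and the carbonyl oxygen, and an open-chain diene with C1 and C2 as its methylene ends, the methoxy group on C5 and the changed group on C6.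

For either member a barrier is the height above the reactant at its lowest located minimum; the numbers compared are electronic energies in the gas phase; which barrier is the lower is said only for gaps over 1.0 kcal/mol; both levels use one set of geometries, optimised at B3LYP-D3(BJ)/def2-SVP.

At B3LYP-D3(BJ)/def2-SVP, the trimethylsiloxy member has a barrier of 30.8 kcal/mol and the formyl member one of 45.8 kcal/mol, a gap of 15.0 kcal/mol with the trimethylsiloxy member as the lower.

The trimethylsiloxy member comes to a barrier of 29.0 kcal/mol at B3LYP-D3(BJ)/def2-TZVP, the formyl member to one of 43.3 kcal/mol: the two lie 14.3 kcal/mol apart, and the trimethylsiloxy member has the lower barrier.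

Going from B3LYP-D3(BJ)/def2-SVP to B3LYP-D3(BJ)/def2-TZVP, the barrier of the trimethylsiloxy member moves by -1.8 kcal/mol, that of the formyl member by -2.5 kcal/mol; the gap between the two, counted as the formyl member's barrier less the trimethylsiloxy member's, changes from +15.0 kcal/mol to +14.3 kcal/mol, by 0.7 kcal/mol.

Among 387 counted pairs that 306 reactions of the class form, a barrier's move has a median size of 3.0 kcal/mol, a gap's move one of 0.4 kcal/mol, and eight of ten gaps move by no more than 0.8 kcal/mol; where the gap is called at B3LYP-D3(BJ)/def2-SVP, in 267 pairs, the order holds at B3LYP-D3(BJ)/def2-TZVP in 244, turns in none and is too close to call in 23; this pair is one of those counted.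

As for a further pair of this class, the gap at B3LYP-D3(BJ)/def2-SVP stands for the gap at B3LYP-D3(BJ)/def2-TZVP, give or take 0.8 kcal/mol in eight cases of ten; a single barrier is another matter: its median move, 3.0 kcal/mol, is at least twice the gap's, 0.4 kcal/mol; how true either level is lies outside these numbers.

With 0.7 kcal/mol, the move of this pair's gap lies within the allowance of 0.8 kcal/mol; the pair's order holds: the trimethylsiloxy member has the lower barrier at B3LYP-D3(BJ)/def2-SVP and at B3LYP-D3(BJ)/def2-TZVP.

How often such an estimate holds was counted on some computed cases of the class; for further cases it may hold less often.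

With the geometries unchanged, a better level, ωB97M-V/def2-TZVP, gives barriers of 36.6 kcal/mol for the trimethylsiloxy member and 52.4 kcal/mol for the formyl member.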